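We begin with the groups that sit next to the metal, and we put the whole step on the board: `[Rh+2:6]<-1<-2<-3<-4([O:2]C(C)=[O:1])(<-[c-]5([c]1([c]2([c]4(C)[c]35C)C)C)C)<-[n:4]1nc2ccncc2nc1-c1[cH:5]cc(-c2ccccc2)cc1>>[Rh+2:6]<-1<-2<-3<-4<-5(<-[O:2]=C([OH:1])C)([c:5]6c(-c7nc8cnccc8n[n:4]71)ccc(c6)-c1ccccc1)<-[c]1(C)[c]5([c-]4([c]2(C)[c]31C)C)C`. At the start Rh6 carries pentamethylcyclopentadienyl and acetate. Acetate sits on Rh6 through O2, O1 stays free, and N4 of the fused triazine ring also sits on Rh6. Arrows mark atoms through which ligands lend electrons to the metal, and arrows from neighbouring carbons stand for one side-on hold. It is not drawn, but at the start C5 is in contact with Rh6. As drawn, the step is a metalation of an aromatic carbon by rhodium, with the proton passed to a bound carboxylate. By the drawing, Rh6-C5 and H5-O1 form, and C5-H5 breaks. Opening the carboxylate chelate comes before this step and is not in the barrier. Behind both energies and geometries stands OrbMol v2, which is a neural network potential.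

The forecast came first, from a forecaster who saw a note on the starting form, the drawing and the kind of step, and no number. The forecaster took the metal for a crowded, electron-poor cation, with the aryl group already pre-organised and no chelate opening left to pay from this minimum, which pointed to a lower barrier than from a doubly held carboxylate. The rigid fused framework closing a five-membered metallacycle seemed to add some twist and some strain, while the electron-poor aryl ring and the electrophilic rhodium favoured a concerted six-membered transfer of H5 to O1, and the forecaster settled on a moderate barrier. For the product, the forecaster weighed a strong rhodium-aryl bond and an oxygen-hydrogen bond against the lost rhodium-oxygen and carbon-hydrogen bonds, and judged that these changes nearly cancelled. Relief of the agostic strain and a stable chelate helped a little, the weaker hold on neutral acetic acid hurt, and the step looked almost thermoneutral, slightly downhill. The saddle point looked fairly central, with the metal-carbon bond nearly formed and the proton in mid-flight toward O1.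

We turn to the calculation. OrbMol v2 was fitted to ωB97M-V/def2-TZVPD; a small network trained at that level on similar steps corrected the electronic energies. The whole bears one positive charge in all, with no counterion. Counting starts at the starting form, with gas-phase electronic energy. We find a saddle point 7.6 kcal/mol above the start. The barrier belongs to one initial conformer. For the barrier the forecast was 13.0 kcal/mol, 5.4 kcal/mol too high. Counted from the start, the final form is 10.1 kcal/mol lower. That leaves a barrier that comes to 17.7 kcal/mol for the way back. The guess of -1.0 kcal/mol for the end minus the start lay 9.1 kcal/mol too high. Electronic energies hold no zero-point energy, and a hydrogen moves in this step.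

We follow the atoms next. At the saddle point Rh6-C5 is 2.22 Å; it is 2.55 Å in the first minimum and 2.03 Å in the second minimum. The guess for Rh6-C5 at the transition state, 2.24 Å, lay 0.02 Å too long. C5-H5 is 1.09 Å in the first minimum and 1.32 Å in the transition state. For C5-H5 in the transition state the forecast was 1.33 Å, 0.01 Å too long. H5-O1 runs from 1.34 Å at the transition state to 0.98 Å in the second minimum. The angle C5-H5-O1 measures 164° at the transition state. Rh6-N4 runs from 2.09 Å through 2.08 Å at the transition state to 2.08 Å, and in the first minimum Rh6-O2 is 2.05 Å, at the transition state 2.09 Å, in the second minimum 2.17 Å. At the saddle point the angle N4-Rh6-C5 is 77°, in the second minimum 79°, and the angle O2-Rh6-C5 is 102° at the saddle point.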